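`C1COC(/[CH:2]=[CH:8]/[CH2:4][N:6]=[N+:9]=[N-:7])O1`

N7-C2 has to be made and N6-C4 has to be broken in `C1COC(/[CH:2]=[CH:8]/[CH2:4][N:6]=[N+:9]=[N-:7])O1>>C1COC([C@@H:2]([N:7]=[N+:9]=[N-:6])[CH:8]=[CH2:4])O1`. The step drawn here, read from left to right, is a [3,3]-sigmatropic shift of an allylic azide (Winstein rearrangement). The reactant is an open chain attached to a cyclic acetal. The ring has five members: two oxygens, two methylene carbons, and one carbon between the oxygens that bears a hydrogen and the chain. No bond of that ring changes, and its atoms carry no labels. The chain starts at C2, which is joined to the ring carbon between the oxygens and carries one hydrogen. C2 is double-bonded to C8, which also carries one hydrogen, and this alkene is drawn trans. C4 is a methylene carbon joined to C8 and N6. The azide group runs N6, N9, N7: N6 is the neutral nitrogen on carbon, N9 has the formal plus charge, and N7 is the end nitrogen with the formal minus charge. N7-N9 and N9-N6 are drawn as double bonds in both structures. At the carbon end of the azide group, N6-C4 breaks, and the opposite nitrogen end is where N7-C2 forms. C4-C8 rises to a double bond, and C8-C2 drops to a single bond. In the product, C2 bears the azide group through N7, along with a hydrogen, the ring carbon and C8, and it is a stereocentre drawn in one configuration. C4 is the terminal methylene of a new vinyl group on C2, and N6 is the end nitrogen with the formal minus charge. On geometries from B3LYP-D3(BJ)/def2-SVP throughout: electronic energies in the gas phase, with barriers from the reactant at its lowest located minimum. The barrier of this step: 24.4 kcal/mol at B3LYP-D3(BJ)/def2-SVP; 27.3 kcal/mol at ωB97M-V/def2-TZVP; the move, +2.9 kcal/mol. The class's own record, 54 steps computed alike: a median move of +2.5 kcal/mol, eight of ten from +2.2 kcal/mol to +3.3 kcal/mol: this step lies inside that span. What to allow for on a next step of this class computed alike: 0.8 kcal/mol around the barrier at B3LYP-D3(BJ)/def2-SVP with the class's median added, as in eight of ten or more of these steps. For this step too the sum came within the allowance: 26.9 kcal/mol, 0.4 kcal/mol from its barrier at ωB97M-V/def2-TZVP; taken as it is, the barrier at B3LYP-D3(BJ)/def2-SVP misses that at ωB97M-V/def2-TZVP by 2.9 kcal/mol; this step is itself among the 54 steps counted.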